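Two bonds have to be made in `C[N-:7][N+:3]#[C:2]C(F)(F)F.CO[C:6](C)=[CH2:1]>>CO[C@:6]1(C)[N:7](C)[N:3]=[C:2](C(F)(F)F)[CH2:1]1`: C2-C1 and N7-C6. The step drawn here, read from left to right, is a 1,3-dipolar cycloaddition of a nitrile imine to an alkene. The nitrile imine on the left is a chain of N7, N3 and C2. N7 carries a methyl group and a formal negative charge, N3 carries a formal positive charge and is triple-bonded to C2, and C2 bears a trifluoromethyl group. The alkene is an enol ether: C6 carries a methoxy group and a methyl group and is double-bonded to C1, a terminal methylene carbon. The methylene end C1 of the alkene joins the carbon end C2 of the nitrile imine, and the substituted alkene carbon C6 joins the methyl-bearing nitrogen N7. No atom leaves either molecule, and the drawing shows no connection between two atoms severed. C1-C6 drops to a single bond, and C2-N3, drawn triple on the left, is drawn double on the right. The product is one neutral molecule with a five-membered ring of C6, N7, N3, C2 and C1, and neither N7 nor N3 carries a formal charge in it. C6 is a stereocentre with four different substituents, the methoxy group, the methyl group, N7 and C1, and the product is drawn as one configuration. The two levels differ in how the energy is computed, not in the structures: the geometries are those of B3LYP-D3(BJ)/def2-SVP; reaction energies are differences between the separate, relaxed molecules of the two sides; the energies are electronic, in the gas phase. The reaction energy of this step is -70.1 kcal/mol at B3LYP-D3(BJ)/def2-SVP, -61.3 kcal/mol at B3LYP-D3(BJ)/def2-TZVP; the shift is +8.8 kcal/mol. Within the class, over 323 counted steps, the shift has its median at +6.8 kcal/mol; +5.8 kcal/mol to +9.1 kcal/mol holds eight of ten; among those counted, this step lies inside that span. As to a further step of the class, its reaction energy at B3LYP-D3(BJ)/def2-SVP plus 6.8 kcal/mol stands for the one at B3LYP-D3(BJ)/def2-TZVP, give or take 2.3 kcal/mol, that span's farthest reach from its median; it is the shift's spread that the margin measures: how near either level comes to the true value is another matter. Applied to this step, the rule turns -70.1 kcal/mol into -63.3 kcal/mol (plus 6.8 kcal/mol); the value computed at B3LYP-D3(BJ)/def2-TZVP is -61.3 kcal/mol; the difference, 2.0 kcal/mol, is inside the margin. With the geometries unchanged, a better level, ωB97M-V/def2-TZVP, gives this step a reaction energy of -74.5 kcal/mol.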